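Here is the step: `[Rh+2:3]<-1<-2<-3<-4(<-[cH-]5[cH]1[cH]4[cH]2[cH]53)(<-[n:1]1c2c(ccc1-c1c(ccc[cH:5]1)OC)nc(s2)NC(NCC)=O)[O:6]C(=[O:2])C>>[Rh+2:3]1<-2<-3<-4<-5(<-[cH]6[cH]5[cH-]2[cH]4[cH]63)(<-[n:1]2c3sc(NC(=O)NCC)nc3ccc2-c2c(OC)ccc[c:5]21)<-[O:6]=C([OH:2])C` the source of geometries and energies is a neural network potential named OrbMol v2. Arrows in the drawing mark ligand atoms that lend electrons to the metal, and arrows from neighbouring carbons stand for one side-on hold. Start at the ethyl end of the urea and walk in: its carbonyl leads through a second nitrogen to the thiazole carbon that sits between sulfur and nitrogen. That thiazole is fused to a pyridine ring, and the pyridine nitrogen N1 sits on Rh3. The carbon beside N1 carries an aryl ring, with a methoxy group on one ortho carbon and C5, still holding H5, on the other. In the starting complex Rh3 bears cyclopentadienyl and acetate. The acetate sits on the metal through O6, with O2 as its carbonyl oxygen. At the start C5 is within reach of Rh3, a contact that is not drawn. By the drawing, Rh3-C5 and H5-O2 form, and C5-H5 breaks. The step is a metalation of an aromatic carbon by rhodium, with the proton passed to a bound carboxylate. The system bears a single positive charge, and no counterion was included. This is a single step of the cycle, from a complex treated as formed. The barrier counts from the form with a free carboxylate arm, not from the chelate.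

The forecaster saw the structures, the kind of step and a remark on the starting form, and no number. It took O2 as the internal base and, with C5 already touching Rh3, judged much of the cost of bringing the arene in as paid, leaving the climb mainly as the shift of H5 through a ring of six atoms. It reasoned that the cationic rhodium centre, with nothing around to stabilise the charge, was electrophilic enough to acidify C5-H5 well. The methoxy group, it thought, added some electron density but resisted the twist the five-membered metallacycle needed, which added a little to the barrier, while the distant urea arm mattered little. It settled on a modest barrier. It saw the product trading a rhodium-carboxylate bond for a strong rhodium-aryl bond and a neutral acetic acid held through O6, about even in energy and slightly downhill once the strained contact was relieved. It placed the saddle fairly late for metal-carbon bonding, with H5 shared with O2.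

OrbMol v2 was fitted to ωB97M-V/def2-TZVPD; a small network taught at that level on similar steps corrected the electronic energies. Zero-point energy is not part of the electronic energies, and a hydrogen moves in this step. Barriers start from the starting minimum, in gas-phase electronic energy. The calculation found a saddle point 4.6 kcal/mol above the start. The barrier is that of one initial conformer. The guess for the barrier, 9.5 kcal/mol, proved 4.9 kcal/mol too high. The second minimum sits 15.2 kcal/mol below the first. On end minus start the forecaster said -2.0 kcal/mol, which is 13.2 kcal/mol too high.

Rh3-C5 reads 2.19 Å at the top, against 2.53 Å at the outset and 2.02 Å at the finish. For Rh3-C5 in the transition structure the forecast stood at 2.17 Å, 0.02 Å too short. Rh3-O6 is 2.02 Å at the outset, 2.06 Å at the top and 2.14 Å at the finish. Rh3-N1 is 2.07 Å at the outset, 2.07 Å at the top and 2.06 Å at the finish. The angle N1-Rh3-C5 is 77° at the top and 79° at the finish. At the top the angle C5-H5-O2 comes to 165°. H5-O2 is 1.39 Å at the top and 0.98 Å at the finish. At the outset C5-H5 is 1.09 Å, at the top 1.28 Å. For C5-H5 at the saddle point the guess came to 1.33 Å, 0.05 Å too long.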